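`CC(=O)[CH:5]=[N+:4]=[N-:3].C[C:6](C)=[CH2:9]`

Notes to self on this cycloaddition, starting with the ring of reacting atoms: C5, N4, N3, C6 and C9, five atoms at the transition state, with the acetyl carbonyl group s-trans to the C5-N4 bond. The whole step is `CC(=O)[CH:5]=[N+:4]=[N-:3].C[C:6](C)=[CH2:9]>>CC(=O)[C@@H:5]1[N:4]=[N:3][C:6](C)(C)[CH2:9]1`.

The partners. `CC(=O)[CH:5]=[N+:4]=[N-:3]` carries the acetyl group on C5, then N4 with the formal positive charge, then the terminal N3 with the formal negative charge. `C[C:6](C)=[CH2:9]` has C6 bearing two methyl groups and C9 as the methylene end. The product is `CC(=O)[C@@H:5]1[N:4]=[N:3][C:6](C)(C)[CH2:9]1`, a five-membered ring as drawn.

Reading the bonds off the drawings: C5-C9 forms, and N3-C6 forms. That joins the carbon end of the diazo unit to the methylene end of the alkene, and the terminal nitrogen to the carbon that holds the two methyl groups. C5-N4 drops to a single bond. C9-C6 drops to a single bond. N4 and N3 stay joined by a double bond in the product drawing.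

Questions to carry along the path. How many stages does the path have? Where in the stretch of bond change does the transition state lie? How do the two new bonds stand relative to each other there? How high is the barrier?

Conventions, so I do not trip over them later: by bond order is meant the Wiberg bond order in the IAO basis, by charge the IAO charge. For the energies, barriers are counted from the complex of the two partners; unless something else is named they are given in electronic energy, in the gas phase, at B3LYP-D3(BJ)/def2-SVP.

On the number of stages, the path runs in one stage.

Now a point toward the reactant end. What to look at here is the two gaps that have to close, carbon to carbon on one side of the ring and nitrogen to carbon on the other, along with the energy. 23% into the stretch of the path in which the bonds change, the electronic energy at B3LYP-D3(BJ)/def2-SVP in the gas phase stands at 18.4 kcal/mol above the complex of the two partners; C5-C9 is 2.40 Å long (bond order 0.18), N3-C6 is 2.36 Å long (0.16).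

Next question: where is the top? In the calculation, the transition state lies at 39% of the stretch of the path in which the bonds change. Judged by how far the bond changes have come, the transition state is early. For the two new bonds, at the transition state, C5-C9 and N3-C6 are about equally far along.

The height of that top comes out as a barrier of 21.2 kcal/mol in electronic energy above the complex of the two partners at B3LYP-D3(BJ)/def2-SVP in the gas phase. A single-point energy on the same geometry yields a barrier of 24.0 kcal/mol in electronic energy above the complex of the two partners at ωB97M-V/def2-TZVP//B3LYP-D3(BJ)/def2-SVP in the gas phase.

For each new bond there is also its own midpoint on the path: C5-C9 is half changed at 48% of the stretch of the path in which the bonds change, and N3-C6 is half changed at 52% of that stretch.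

Finally the product end. Look again at the same two distances and their bond orders, now inside the closed ring, and at where the energy stands relative to the starting complex. 99% into the stretch of the path in which the bonds change, the electronic energy at B3LYP-D3(BJ)/def2-SVP in the gas phase stands at 15.0 kcal/mol below the complex of the two partners; C5-C9 is 1.59 Å long (bond order 0.95), N3-C6 is 1.65 Å long (0.86).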